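`CC[C@:4]1(F)[CH:2]=[CH:5][C:3]1=O>>CC/[C:4](F)=[CH:2]\[CH:5]=[C:3]=O`

`O=[C:3]1[CH:5]=[CH:2][C@@:4]1(F)C(F)(F)F>>O=[C:3]=[CH:5]/[CH:2]=[C:4](/F)C(F)(F)F`

Each of the two reactions drawn here, read from left to right, is an electrocyclic ring opening of a cyclobutenone to a vinylketene.

The one change between the two structures is the group on C4: the ethyl member carries an ethyl group there, the trifluoromethyl member a trifluoromethyl group. Everything else in the two reactants is drawn alike. Each reactant is a four-membered ring of carbon atoms, with a ketone and one ring double bond. Going round the ring, C3 bears the carbonyl oxygen and is bonded to C5, C5 is double-bonded to C2, C2 is bonded to C4, and C4 closes the ring back to C3. Beside the varied group, C4 carries a fluorine atom. In both reactions, the ring opens as C3-C4 breaks, and no bond forms between atoms that were apart. Within the same carbon skeleton, C3-C5 rises to a double bond, C2-C4 rises to a double bond, and C5-C2 drops to a single bond. The varied group sits directly on C4, one of the two atoms of the breaking bond, and it stays attached there. Each product is an open chain, a vinylketene, with the ketene unit at C3 and C5; at the other end of the chain, C4 bears the fluorine atom and the varied group.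

The numbers compared are barriers at B3LYP-D3(BJ)/def2-SVP in the gas phase; each structure is optimised at B3LYP-D3(BJ)/def2-SVP, and the harmonic frequencies are computed on it at the same level; either member's barrier starts from the reactant at its lowest located minimum; gaps of 1.0 kcal/mol or less are left uncalled; the zero-point-corrected energy is the electronic energy plus the zero-point energy of the harmonic vibrations.

The ethyl member comes to a barrier of 25.1 kcal/mol in electronic energy, the trifluoromethyl member to one of 22.6 kcal/mol: the two lie 2.5 kcal/mol apart, and the trifluoromethyl member has the lower barrier.

For the ethyl member the barrier in the zero-point-corrected energy is 23.5 kcal/mol, for the trifluoromethyl member it is 21.1 kcal/mol, a gap of 2.4 kcal/mol with the trifluoromethyl member as the lower.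

The ethyl member's barrier moves by -1.6 kcal/mol from electronic energy to the zero-point-corrected energy, the trifluoromethyl member's by -1.5 kcal/mol; with its sign, as the trifluoromethyl member's barrier less the ethyl member's, the gap reads -2.5 kcal/mol and then -2.4 kcal/mol: a move of 0.1 kcal/mol.

Over 350 counted pairs, made of 307 reactions of this class, a barrier's move has a median size of 1.7 kcal/mol, a gap's move one of 0.1 kcal/mol, and eight of ten gaps move by no more than 0.2 kcal/mol; the order that is called in electronic energy, in 237 pairs, stands in the zero-point-corrected energy in 230, is turned round in none and is too close to call in 7; the count takes in this pair too.

Should a further pair of this class come up, carry the gap over from electronic energy to the zero-point-corrected energy unchanged and allow 0.2 kcal/mol, which covers eight cases of ten; against a gap's 0.1 kcal/mol, a barrier's own median move is 1.7 kcal/mol: twice as much or more; these numbers leave aside how near the harmonic treatment comes to the truth.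

For this pair the gap's move is 0.1 kcal/mol: within the 0.2 kcal/mol that covers eight cases of ten; the pair's order holds: the trifluoromethyl member has the lower barrier in electronic energy and in the zero-point-corrected energy.

How often such an estimate holds was counted on some computed cases of the class; for further cases it may hold less often.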